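Which bonds have to be made and broken in `C[BH-:7](C)[O+:5]=[C:1](C)CC(F)(F)F>>C[B:7](C)[O:5][C@H:1](C)CC(F)(F)F`?

As drawn, from left to right, this step is a hydride shift from boron to carbon in the Lewis adduct of a borane and a carbonyl compound.

The new bond is H7-C1, and the bond lost is B7-H7. In the same step, C1-O5 drops to a single bond.

What stands at the reacting atoms of the reactant? The molecule carries a formal negative charge on B7 and a formal positive charge on O5. B7 bears two methyl groups and H7, and its fourth bond goes to O5. O5 is doubly bonded to C1, which carries a methyl group and a methylene group. That methylene carbon bears a trifluoromethyl group.

What stands there in the product? This molecule has no formal charges. B7 has three bonds, to its two methyl groups and to O5. C1 has four single bonds, to O5, the former H7, the methyl group and the methylene carbon. These four partners all differ, so C1 is a stereocentre, and the drawing gives it one configuration.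

Barriers are told in electronic energy, at B3LYP-D3(BJ)/def2-SVP; barriers are heights above the reactant at its lowest located minimum; the geometries are those optimised in the gas phase, and a solvent model enters by single-point energies on them.

For this step the calculation gives a barrier of 13.0 kcal/mol in the gas phase and of 14.1 kcal/mol in a conductor-like polarizable continuum model of toluene, and the shift is +1.1 kcal/mol.

In the class as counted, 257 steps, a median shift of +1.5 kcal/mol is found, and a span of +1.1 kcal/mol to +1.9 kcal/mol for eight of ten; this step, itself counted, lies at the lower edge of that span.

For a further step that belongs to this class, the estimate of the barrier in the conductor-like model of toluene is the value in the gas phase plus 1.5 kcal/mol, in most cases within 0.4 kcal/mol (so far does the span reach from its median); the margin speaks of the shift alone and leaves open whether the continuum model is right.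

Carried out on this step, the rule gives 13.0 kcal/mol plus 1.5 kcal/mol, that is 14.5 kcal/mol, while the conductor-like model of toluene gives 14.1 kcal/mol, and that leaves 0.4 kcal/mol, inside the margin; without the 1.5 kcal/mol of the rule the gap is 1.1 kcal/mol.

How often such an estimate holds was counted on some computed cases of the class; for further cases it may hold less often.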